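`CO[C:3](C)=[C:2]=O.FC(F)(F)c1cccc([CH:7]=[O:4])c1`

The bonds to be made are C3-C7 and C2-O4, in the reaction `CO[C:3](C)=[C:2]=O.FC(F)(F)c1cccc([CH:7]=[O:4])c1>>CO[C@:3]1(C)[C:2](=O)[O:4][C@H:7]1c1cccc(C(F)(F)F)c1`. Nothing breaks outright: C3-C2 drops to a single bond, and C7-O4 drops to a single bond. Reading the left side, C3 carries a methoxy group and a methyl group and is doubly bonded to C2, which in turn is doubly bonded to its own oxygen. C7 is the aldehyde carbon, doubly bonded to O4 and attached to a benzene ring that has a trifluoromethyl group in the meta position. On the right, the product carries a four-membered ring. C3 still bears its methoxy and methyl groups, C7 still bears the benzene ring and its hydrogen, and C2 keeps its other oxygen as a carbonyl group. As drawn, from left to right, this step is a [2+2] cycloaddition of a ketene with a carbonyl compound to a beta-lactone.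

The saddle point and the minima on both sides were optimised at B3LYP-D3(BJ)/def2-SVP, and every other level named below is a single point on those geometries. How high does the saddle point stand above the two starting molecules? How far does that number differ from level to level? What share of it belongs to the dispersion term, and what becomes of the reaction energy? What follows is electronic energy at B3LYP-D3(BJ)/def2-SVP in the gas phase wherever nothing else is named, with each barrier counted from the separated molecules.

For the saddle point, the calculation arrives at a barrier in electronic energy above the separated molecules at B3LYP-D3(BJ)/def2-SVP in the gas phase that comes to 8.6 kcal/mol. Between the two sides of the drawn reaction lies a reaction energy in electronic energy between the separate, relaxed molecules of the two sides at B3LYP-D3(BJ)/def2-SVP in the gas phase that comes to -39.5 kcal/mol.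

Next in order comes B3LYP/def2-SVP, which leaves out the dispersion term. The saddle point now stands at a barrier in electronic energy above the separated molecules at B3LYP/def2-SVP//B3LYP-D3(BJ)/def2-SVP in the gas phase that comes to 15.4 kcal/mol. For the two sides, the single points yield a reaction energy in electronic energy between the separate, relaxed molecules of the two sides at B3LYP/def2-SVP//B3LYP-D3(BJ)/def2-SVP in the gas phase that comes to -32.0 kcal/mol. What does the dispersion term amount to at the saddle point? At B3LYP-D3(BJ)/def2-SVP, in electronic energy, the D3(BJ) dispersion term lowers the barrier, counted from the separated molecules, by 6.9 kcal/mol.

A third level remains. For the saddle point, its single points yield a barrier in electronic energy above the separated molecules at ωB97X-D/def2-SVP//B3LYP-D3(BJ)/def2-SVP in the gas phase that comes to 14.0 kcal/mol. Between the two sides stands a reaction energy in electronic energy between the separate, relaxed molecules of the two sides at ωB97X-D/def2-SVP//B3LYP-D3(BJ)/def2-SVP in the gas phase that comes to -46.1 kcal/mol. Set against the level of the geometries, in electronic energy in the gas phase, the change from B3LYP-D3(BJ)/def2-SVP to ωB97X-D/def2-SVP//B3LYP-D3(BJ)/def2-SVP raises the barrier, counted from the separated molecules, by 5.4 kcal/mol.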